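`C[C:5](=[CH2:2])[C:4](F)=[CH2:1].C1CC1[CH:7]=[O:9]>>C[C:5]1=[C:4](F)[CH2:1][C@H:7](C2CC2)[O:9][CH2:2]1`

`C[C:5](=[CH2:2])[C:4](F)=[CH2:1].C[CH:7]=[O:9]>>C[C:5]1=[C:4](F)[CH2:1][C@H:7](C)[O:9][CH2:2]1`

Taken from left to right as drawn, the one reaction is a hetero-Diels-Alder reaction of a diene with a heterodienophile and so is the other.

In the cyclopropyl member and the methyl member alike, the left-hand side holds the same diene, an open chain of four carbons running C1, C4, C5, C2, with double bonds at C1-C4 and C5-C2, fluorine on C4 and a methyl substituent on C5. Its partner on that side is in each case an aldehyde, with a double bond at C7-O9. The right-hand side of each reaction is a single molecule containing a six-membered ring, made up of C1, C4, C5, C2, O9 and C7. The bond changes are the same for both members. C1-C7 forms and C2-O9 forms. C1-C4, C5-C2 and C7-O9 each drop to a single bond, and C4-C5 rises to a double bond. The one group that is changed stands on C7: the cyclopropyl member carries a cyclopropyl group there, the methyl member a methyl group. On the left-hand side this group is attached to the aldehyde carbon, an atom of the C7-O9 bond. On the right-hand side it stands on the same atom, now a ring carbon bonded to C1 and O9.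

The same structures, those optimised in the gas phase, are used in both media; the reaction energies compared are electronic ones, from the single level B3LYP-D3(BJ)/def2-SVP; one definition serves both members: right-hand side less left-hand side, taken between the separate, relaxed molecules of the two sides; reaction energies are ranked with their signs, the more negative being the lower, and not ranked at 1.0 kcal/mol or less apart.

For the reaction energy in the gas phase the calculation returns -24.1 kcal/mol for the cyclopropyl member and -27.7 kcal/mol for the methyl member; the methyl member's reaction energy is the lower of the two, by 3.6 kcal/mol.

The reaction energies in a conductor-like polarizable continuum model of toluene are -23.0 kcal/mol (the cyclopropyl member) and -26.2 kcal/mol (the methyl member): a difference of 3.2 kcal/mol, and the methyl member lies lower.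

On paper, the methyl member's reaction forwards and the cyclopropyl member's backwards add up to an exchange, whose energy is the methyl member's reaction energy less the cyclopropyl member's.

Between the gas phase and the conductor-like model of toluene the shifts in reaction energy are +1.1 kcal/mol for the cyclopropyl member, +1.5 kcal/mol for the methyl member; the difference was -3.6 kcal/mol and becomes -3.2 kcal/mol: a change of 0.4 kcal/mol.

From 470 reactions of this class 479 pairs were formed and counted: this change of medium shifts a reaction energy by 1.1 kcal/mol and the difference within a pair by 0.3 kcal/mol, median sizes; in eight pairs out of ten the difference changes by at most 0.7 kcal/mol; of 337 pairs with a lower member in the gas phase, that member is still the lower in the conductor-like model of toluene in 324, the other one in none, and the call is too close in 13; this pair is part of that count.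

Looking ahead to the next pair of this class, carry the difference in the gas phase over unchanged; eight times out of ten the difference in the conductor-like model of toluene lies within 0.7 kcal/mol of that; the ranking is kept in 324 of 337 ranked pairs; for a single reaction energy the median shift is 1.1 kcal/mol, two times the difference's 0.3 kcal/mol or more; what is measured is the change of medium, not the error of the continuum model.

Carried over unchanged, this pair's difference would be off by 0.4 kcal/mol, within the 0.7 kcal/mol allowed; the methyl member stays the lower member, in the gas phase and in the conductor-like model of toluene.

How often such an estimate holds was counted on some computed cases of the class; for further cases it may hold less often.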